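`C/[CH:2]=[CH:1]/[CH:3]=[CH2:4].Fc1cc(F)cc([CH:6]=[O:7])c1`

A methyl group sits on C2 of the diene `[CH2:4]=[CH:3]/[CH:1]=[CH:2]/C`, and C2 is one of the two diene termini that gain a bond to the aldehyde `O=Cc1cc(F)cc(F)c1`. The reaction as drawn is `C/[CH:2]=[CH:1]/[CH:3]=[CH2:4].Fc1cc(F)cc([CH:6]=[O:7])c1>>C[C@H:2]1[CH:1]=[CH:3][CH2:4][C@@H:6](c2cc(F)cc(F)c2)[O:7]1`. C4-C6 forms at the methylene end of the diene, and C2-O7 forms at the substituted end, closing a six-membered ring. In the same step C3-C1 rises to a double bond, while C1-C2, C4-C3 and C6-O7 each drop to a single bond. The second member, `[CH2:4]=[CH:3]/[CH:1]=[CH:2]/SC`, carries a methylthio group on C2 in place of the methyl group, and the aldehyde stays as it is.

The forecaster reasoned that the two fluorines would make the carbonyl electron-poor and that the diene should supply the electrons. A donor on C2 should enrich C4 for its attack on the carbonyl carbon C6. The forecaster concluded that everything would come down to which group was the stronger donor. A methyl group was thought to donate only weakly. The lone pair on sulfur should conjugate directly with the diene and push density onto C4. The forecaster expected the methylthio member to have the lower barrier, and it guessed a definite figure for the gap.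

Unless something else is named, barriers are counted from the separated molecules and given in electronic energy, in the gas phase, at ωB97M-V/def2-TZVP//B3LYP-D3(BJ)/def2-SVP. Now the order of the two barriers. The blind forecast that the methylthio member would have the lower barrier holds: the barrier in electronic energy above the separated molecules at ωB97M-V/def2-TZVP//B3LYP-D3(BJ)/def2-SVP in the gas phase for the methylthio member, 18.2 kcal/mol, is lower than that for the methyl member, 20.6 kcal/mol. The blind forecast of 4.0 kcal/mol for the gap by which the methylthio member would lie below the other, both barriers taken in electronic energy above the separated molecules at ωB97M-V/def2-TZVP//B3LYP-D3(BJ)/def2-SVP in the gas phase, came out 1.6 kcal/mol too large, which counts as a hit. In the calculation, the barrier in electronic energy above the separated molecules at ωB97M-V/def2-TZVP//B3LYP-D3(BJ)/def2-SVP in the gas phase of the methyl member lies 2.4 kcal/mol above that of the methylthio member.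

Next come the two transition states. In both members the reacting atoms form a ring of six atoms, endo. The transition state is central in both members. Bond orders are Wiberg bond orders in the IAO basis, at B3LYP-D3(BJ)/def2-SVP. The changed group stands on C2. The bond to ask about at that carbon is C2-O7. For this bond, the share of its change in bond order that C2-O7 has made at the transition state of the methyl member, 39%, is larger than that at the transition state of the methylthio member, 27%. At the opposite terminus of the diene stands C4-C6, the bond to the aldehyde carbon. There, the share of its change in bond order that C4-C6 has made at the transition state of the methylthio member, 54%, is larger than that at the transition state of the methyl member, 48%. Within the methylthio member, C4-C6 is further along than C2-O7 at the transition state of the methylthio member. The two forming bonds can also be read as one average: the mean share of their change in bond order that the two forming bonds have made at the transition state of the methylthio member, 41%, and that at the transition state of the methyl member, 44%, are about the same. How evenly they change is a separate question, and the synchronicity speaks to it: the synchronicity at the transition state of the methyl member, 0.90, is larger than that at the transition state of the methylthio member, 0.67. At the product end of the path, the reaction energy in electronic energy between the separate, relaxed molecules of the two sides at ωB97M-V/def2-TZVP//B3LYP-D3(BJ)/def2-SVP in the gas phase for the methyl member, -27.0 kcal/mol, is lower than that for the methylthio member, -24.7 kcal/mol.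

Does the share of C2-O7 at the transition state go along with the barrier in this pair?

In this pair the lower barrier in electronic energy above the separated molecules at ωB97M-V/def2-TZVP//B3LYP-D3(BJ)/def2-SVP in the gas phase goes with the smaller share of its change in bond order that C2-O7 has made at the transition state.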